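`CCOC(=O)[CH2:7][C:1](=O)[CH:6]=[N+:5]=[N-:8]`

Look at the reacting atoms and read the drawing with me. C1 is a ketone carbon bearing its oxygen. On one side of it stands C7, a methylene carbon that carries the ethyl ester group. On the other side stands C6, which bears one hydrogen and the diazo group, with a formal plus charge on N5 and a formal minus charge on N8. Here is the reaction as drawn: `CCOC(=O)[CH2:7][C:1](=O)[CH:6]=[N+:5]=[N-:8]>>CCOC(=O)[CH2:7][CH:6]=[C:1]=O.[N:5]#[N:8]`. As drawn, from left to right, this step is a Wolff rearrangement. What stands on the product side? You find two molecules: a ketene that carries the ethyl ester group and has C1 at its end, and molecular nitrogen, made of N5 and N8 alone. Which bonds are gone? C7-C1 breaks, and C6-N5 breaks. Which bond is new? C7-C6 forms, and this puts the methylene carbon with its ester group on C6 in the ketene. What else can you read off the two sides? C1-C6 rises to a double bond. N5-N8 is drawn double in the reactant and triple in the nitrogen molecule. And the formal charges? N5 and N8 carry none on the product side. Energies, geometries and harmonic frequencies alike come from B3LYP-D3(BJ)/def2-SVP, gas phase; a reaction energy here is the product side's energy less the reactant side's, taken between the separate, relaxed molecules of the two sides; the class is one in which one molecule becomes two. A correction of -3.1 kcal/mol leads from this step's reaction energy of -21.1 kcal/mol in electronic energy to -24.2 kcal/mol with zero-point energy. Zero-point energy is what vibrations hold even at absolute zero; one molecule ends as two, so some vibrations have turned into free motion, and the product side holds less zero-point energy. Over all 8,144 computed steps in which one molecule becomes two, whatever their class, none larger than 24 non-hydrogen atoms, around a median of -3.8 kcal/mol, four in five of the corrections lie from -5.0 kcal/mol to -2.4 kcal/mol; so a step of no known class is estimated by its electronic reaction energy less 3.8 kcal/mol, with 1.4 kcal/mol as the margin. For the 110 steps counted in this class alone the correction has a median of -2.9 kcal/mol and spans -3.0 kcal/mol to -2.7 kcal/mol in four cases of five; the step told here stands under that range. The reaction energy with zero-point energy of a further step of this class is estimated by its electronic reaction energy less 2.9 kcal/mol, the margin being 0.2 kcal/mol, that range's farthest reach from its median; neither margin says how accurate a reaction energy is at this level: each measures the spread of the correction. On this step the coarser rule gives -24.9 kcal/mol against -24.2 kcal/mol computed: 0.7 kcal/mol apart, inside the coarser rule's margin of 1.4 kcal/mol. The class's rule on this step: -21.1 kcal/mol less 2.9 kcal/mol gives -24.0 kcal/mol, 0.2 kcal/mol from the computed -24.2 kcal/mol, inside the class's margin of 0.2 kcal/mol; on this step the class's rule is the closer of the two; since the class's margin is the longer side of the class's range, a step beyond the end nearer the median can still lie inside that margin. This step's electronic reaction energy is better taken from ωB97M-V/def2-TZVP, which on the same geometries gives -32.8 kcal/mol.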